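The bonds to be made and broken are named by the atom labels of `C[Si-:9](C)[S@@H+:2]CC1CCC1>>C[SiH:9](C)[S:2]CC1CCC1`. As drawn, from left to right, this step is a shift of a hydrogen from sulfur to silicon in the Lewis adduct of a silylene with a single thiol molecule, the second half of the insertion into the S-H bond, computed in the gas phase. Si9-H2 forms and S2-H2 breaks. In the reactant, Si9 bears two methyl groups and a formal negative charge, and its third bond goes to S2. That sulfur carries the formal positive charge, and besides Si9 it holds H2 and a methylene carbon. The methylene carbon joins S2 to a saturated ring of four carbon atoms. The product has no formal charges: Si9 is a neutral silicon with four bonds, to two methyl carbons, S2 and the former H2, while S2 is a neutral sulfur with two bonds, to Si9 and the methylene carbon. The geometries are those optimised in the gas phase, and a solvent model enters by single-point energies on them; all barriers rest on electronic energies from B3LYP-D3(BJ)/def2-SVP; the zero of every barrier is the reactant at its lowest located minimum. For this step the calculation gives a barrier of 11.0 kcal/mol in the gas phase and of 12.7 kcal/mol in a conductor-like polarizable continuum model of toluene; the shift with the change of medium is +1.7 kcal/mol. Looking at all 141 counted steps of this class, the barrier shifts by a median of +2.0 kcal/mol, in eight of ten steps by +1.5 kcal/mol to +2.4 kcal/mol; this step is one of the counted; it lies within that span. With a further step of the class in view, add 2.0 kcal/mol to its barrier in the gas phase to estimate the one in the conductor-like model of toluene; the margin that goes with the estimate is 0.5 kcal/mol (so far does the span reach from its median); no error of a continuum model is in that margin, only the spread of the shift. Taking this step as the case, 11.0 kcal/mol plus 2.0 kcal/mol is 13.0 kcal/mol; in the conductor-like model of toluene the calculation finds 12.7 kcal/mol; the two lie 0.3 kcal/mol apart, inside the margin; had nothing been added, 1.7 kcal/mol would lie between the two.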